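A: On seeing `[H]/[N:5]=[C:4](\C)[CH2:7][CH:6](O)[CH2:1]C`, the forecaster thought of a retro-ene fragmentation through a ring of six reacting atoms. It pictured partial bonds all around that ring, and it expected no charge separation to build up.

B: Let me read the drawing myself. N5 is doubly bonded to C4, C4 carries C7, C7 is bonded to C6, C6 bears the hydroxyl group and is bonded to C1, and C1 holds H1. The products are `C/[CH:1]=[CH:6]/O` and `C[C:4]([NH2:5])=[CH2:7]`. N5-H1 forms, H1-C1 breaks and C7-C6 breaks. C6-C1 rises to a double bond, C4-C7 rises to a double bond, and C4-N5 drops to a single bond. What did the forecaster make of the height?

A: The forecaster reasoned that cleaving a strong carbon-carbon single bond should cost much, because the bond would have to stretch before the new double bonds could pay anything back. It thought two features should bring the barrier down against an all-carbon case. The forecaster judged the imine nitrogen to be a better taker of hydrogen than an alkene carbon. It also expected the hydroxyl group to stabilise the nascent enol double bond, and the methyl groups should add a little to that.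

B: And the geometry?

A: The forecaster expected the carbon-carbon bond to be considerably stretched, while the hydrogen should sit roughly between its two partners. From those two thoughts the forecaster concluded that the transition state would be central.

B: Then the calculation. Whose numbers are these?

A: The saddle point and the energies, at B3LYP-D3/TZVP, come from the RGD1 data set, which assigned the saddle point to this reaction with a trained classifier and reports no path followed from it at a DFT level; ours, on the data set's geometries, are the bond orders and charges, at B3LYP-D3(BJ)/def2-SVP. On conventions, the level is B3LYP-D3/TZVP in the gas phase and the energies are given in electronic energy, unless something else is named; a barrier is counted from the reactant as the data set optimised it on its own.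

B: Geometry before energy, please.

A: The saddle point shows N5-H1 at 1.26 Å and H1-C1 at 1.44 Å and C7-C6 at 2.13 Å at the transition state.

B: Distances alone say little on how much bonding is left. What do bond orders mean here?

A: For what follows, the bond orders are of Wiberg's kind, in the IAO basis and the charges are IAO charges, at B3LYP-D3(BJ)/def2-SVP on the data set's geometries. The calculation gives N5-H1 with a bond order of 0.51 at the transition state, and on the two breaking bonds, the bond order of H1-C1 at the transition state, 0.40, and that of C7-C6, 0.43, are about the same.

B: And the three bonds that only change their order?

A: Around the rest of the ring the calculation gives C6-C1 with a bond order of 1.32 at the transition state, C4-C7 with a bond order of 1.40 and C4-N5 with a bond order of 1.42.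

B: How far has each forming or breaking bond changed?

A: On the hydrogen's two bonds: N5-H1 has made 55% of its change in bond order, and H1-C1 has made 58% of its change in bond order. On the carbon-carbon bond: C7-C6 has made 55% of its change in bond order. Over all three, the three forming and breaking bonds have made 56% of their change in bond order on average.

B: What of the charges in the ring?

A: The calculation gives H1 with a charge of 0.20 e, N5 with a charge of -0.46 e and C1 with a charge of -0.31 e. The two carbons of the breaking bond show C6 with a charge of 0.13 e and C7 with a charge of -0.35 e.

B: Now the energies.

A: The calculation gives a barrier of 56.1 kcal/mol in electronic energy at B3LYP-D3/TZVP in the gas phase (above the reactant as the data set optimised it on its own). For the two sides it gives a reaction energy of 27.6 kcal/mol in electronic energy at B3LYP-D3/TZVP in the gas phase (between the molecules of the two sides, each as the data set optimised it on its own). For the other direction it gives a reverse barrier in electronic energy at B3LYP-D3/TZVP in the gas phase (above the separate products, each as the data set optimised it on its own) that comes to 28.5 kcal/mol.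

B: Item by item, then. The height?

A: On the barrier: the blind forecast of 52.0 kcal/mol for the barrier in electronic energy at B3LYP-D3/TZVP in the gas phase (above the reactant as the data set optimised it on its own) came out 4.1 kcal/mol too low.

B: The breaking bond to hydrogen?

A: On that distance: the blind forecast of 1.40 Å for H1-C1 at the transition state came out 0.04 Å too short, which counts as a hit.

B: The carbon-carbon bond?

A: On that distance: the forecast of 2.12 Å for C7-C6 came out 0.01 Å too short, which counts as a hit.

B: And the position of the saddle point?

A: On the position: the blind forecast that the transition state would be central holds: this is a central transition state.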